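Let us start at the board with what sits on the reacting atoms in `CC/[CH:8]=[N+:3](/C)[O-:5].c1coc([C:1]#[CH:2])n1>>CC[C@H:8]1[N:3](C)[O:5][CH:2]=[C:1]1c1ncco1`. C8 carries an ethyl group and one hydrogen, and a double bond joins it to N3. N3 bears a methyl group and a formal positive charge, and O5, with its formal negative charge, hangs on N3. In the other molecule C1 and C2 share a triple bond. C1 holds a five-membered ring with one oxygen and one nitrogen in it, attached through the carbon between those two atoms, and C2 holds a hydrogen. The step drawn here, read from left to right, is a 1,3-dipolar cycloaddition of a nitrone to an alkyne. Reading across the arrow, C8-C1 forms and O5-C2 forms, so a five-membered ring closes through C8, N3, O5, C2 and C1. C8-N3 drops to a single bond, and C1-C2 is a double bond in the product.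

The saddle point and the minima on both sides were optimised at B3LYP-D3(BJ)/def2-SVP, and that is where we begin. Every other level we look at today is a single point on those structures. Two questions stand open. How high is the barrier at each level? And how large is the shift against the geometry's own level, and in which direction?

Unless something else is named, an energy here is an electronic energy at B3LYP-D3(BJ)/def2-SVP in the gas phase and a barrier is counted from the separated molecules. The calculation opens with a barrier that comes to 3.6 kcal/mol in electronic energy above the separated molecules at B3LYP-D3(BJ)/def2-SVP in the gas phase. Between the two sides of the arrow stands a -56.6 kcal/mol reaction energy in electronic energy between the separate, relaxed molecules of the two sides at B3LYP-D3(BJ)/def2-SVP in the gas phase.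

Now we take up M06-2X/def2-TZVP, as single points. The saddle point here comes out with a barrier that comes to 9.5 kcal/mol in electronic energy above the separated molecules at M06-2X/def2-TZVP//B3LYP-D3(BJ)/def2-SVP in the gas phase. For the two sides of the arrow we write down a -53.7 kcal/mol reaction energy in electronic energy between the separate, relaxed molecules of the two sides at M06-2X/def2-TZVP//B3LYP-D3(BJ)/def2-SVP in the gas phase. With B3LYP-D3(BJ)/def2-SVP as the reference, M06-2X/def2-TZVP//B3LYP-D3(BJ)/def2-SVP gives a barrier, counted from the separated molecules, that is 5.9 kcal/mol higher, in electronic energy in the gas phase.

Then we turn to ωB97X-D/def2-TZVP, again as single points. On the board goes a barrier that comes to 10.6 kcal/mol in electronic energy above the separated molecules at ωB97X-D/def2-TZVP//B3LYP-D3(BJ)/def2-SVP in the gas phase. Beside it we place a -54.5 kcal/mol reaction energy in electronic energy between the separate, relaxed molecules of the two sides at ωB97X-D/def2-TZVP//B3LYP-D3(BJ)/def2-SVP in the gas phase. With B3LYP-D3(BJ)/def2-SVP as the reference, ωB97X-D/def2-TZVP//B3LYP-D3(BJ)/def2-SVP gives a barrier, counted from the separated molecules, that is 7.0 kcal/mol higher, in electronic energy in the gas phase.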